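The question: which bonds change in `CC(C)(C(F)(F)F)[C:4]#[CH:9].C1CO[BH:8]O1>>CC(C)(C(F)(F)F)[C:4](=[CH2:9])[B:8]1OCCO1`, and how high is the barrier of this step? In the alkyne `CC(C)(C(F)(F)F)[C:4]#[CH:9]`, C9 bears one hydrogen and C4 bears a quaternary carbon, which carries two methyl groups and a trifluoromethyl group; the carbon of that trifluoromethyl group stands two bonds from C4. The borane `C1CO[BH:8]O1` is a five-membered ring of one boron, two oxygens and two methylene carbons. As drawn, from left to right, this step is a hydroboration of an alkyne by a free monomeric borane, boron and hydrogen adding to one side over four centres. B8 carries H8 and the two ring oxygens. Two bonds form and one breaks. C4-B8 forms between the boron and the internal alkyne carbon, the one bearing the quaternary carbon. C9-H8 forms at the terminal carbon, and B8-H8 breaks. C4-C9 is drawn triple in the alkyne and double in the product `[CH2:9]=[C:4]([B:8]1OCCO1)C(C)(C)C(F)(F)F`, where C4 bears the boron ring and the quaternary carbon, and C9 is a methylene end bearing the former H8 and its original hydrogen. Both barriers are electronic energies in the gas phase, counted from the separated molecules, on geometries from B3LYP-D3(BJ)/def2-SVP. This step's barrier reads 37.2 kcal/mol at B3LYP/def2-SVP and 29.6 kcal/mol at B3LYP-D3(BJ)/def2-SVP, a move by -7.6 kcal/mol. Over 67 steps of the class, computed alike, that change has a median of -6.1 kcal/mol; its middle eight tenths run from -8.1 kcal/mol to -5.0 kcal/mol: this step lies inside that span. For a next step computed alike expect the barrier at B3LYP-D3(BJ)/def2-SVP within 2.0 kcal/mol of its barrier at B3LYP/def2-SVP plus the class's median: in the class itself that held for eight of ten or more of the steps. Left as it stands, this step's 37.2 kcal/mol at B3LYP/def2-SVP lies 7.6 kcal/mol from its barrier at B3LYP-D3(BJ)/def2-SVP; once the median is added the distance is 1.5 kcal/mol (the sum: 31.1 kcal/mol): within the allowance. This step is not among the 67 steps counted.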